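Bonds to make and break, by label, for `COC(=O)C[C:7]#[N+:4][S-:3].CCOC(=O)[C:6]#[CH:2]>>CCOC(=O)[c:6]1[c:7](CC(=O)OC)[n:4][s:3][cH:2]1`: C7-C6 and S3-C2 form, and nothing breaks outright. As drawn, from left to right, this step is a 1,3-dipolar cycloaddition of a nitrile sulfide to an alkyne. On the left stands the nitrile sulfide, with a triple bond C7-N4, the formal plus charge on N4 and the formal minus charge on S3. C7 carries a methylene group, and that methylene carries a methyl ester, so the reacting carbon of this molecule has one carbon substituent. The other reactant is ethyl propiolate, a terminal alkyne with a triple bond C6-C2. C6 bears the ethyl ester group, and C2 bears a single hydrogen. On the right stands one neutral molecule, an isothiazole. Its five-membered ring holds one sulfur, one nitrogen and three carbons. The new bond C7-C6 joins the carbon of the nitrile sulfide to the alkyne carbon that bears the ester. The new bond S3-C2 joins the sulfur to the alkyne's terminal carbon. The two ester-bearing substituents end up on adjacent ring carbons, C6 and C7. C7-N4 and C6-C2 are drawn triple on the left; on the right each is a bond of the ring, drawn in its aromatic form. The formal charges on N4 and S3 are absent from the product. Every atom of both reactants ends up in the product, and nothing leaves. A reaction energy here is the product side's energy less the reactant side's, taken between the separate, relaxed molecules of the two sides; a single level serves throughout, B3LYP-D3(BJ)/def2-SVP in the gas phase, for geometries and harmonic frequencies too; in this class two molecules become one; 298.15 K, every species an ideal gas at 1 atm. This step's reaction energy: -93.2 kcal/mol in electronic energy, -74.0 kcal/mol in free energy; the correction is +19.2 kcal/mol. Two molecules end as one, so free motion has turned into vibration: the entropy term alone comes to +16.2 kcal/mol; the rest of the correction, +3.0 kcal/mol, is zero-point energy and thermal enthalpy. Over 22,021 computed steps of every class in which two molecules become one (up to 28 non-hydrogen atoms), the corrections have their median at +18.1 kcal/mol; +16.1 kcal/mol to +19.7 kcal/mol holds four in five; for a similar step of a class not counted here: add 18.1 kcal/mol to its electronic reaction energy; margin 2.0 kcal/mol. That count is mostly of cycloadditions, though, and a whole class of any kind can lie outside its margin, often at about 15 kcal/mol. In this one class 396 steps are counted: median correction +17.4 kcal/mol, four fifths of them between +15.9 kcal/mol and +19.4 kcal/mol; this step lies inside that range. To estimate the reaction energy in free energy of a further step of this class, add 17.4 kcal/mol to its electronic reaction energy and allow 2.0 kcal/mol (how far that range reaches from its median); a margin here is on the correction alone, not on the reaction energy's own accuracy. Here the rule by the count of molecules yields -75.1 kcal/mol and the calculation -74.0 kcal/mol: a gap of 1.1 kcal/mol, inside that rule's margin of 2.0 kcal/mol. By the class's median, -93.2 kcal/mol plus 17.4 kcal/mol, the estimate for this step is -75.8 kcal/mol: a gap of 1.8 kcal/mol to the computed -74.0 kcal/mol, inside the class's margin of 2.0 kcal/mol; on this step the rule by the count of molecules is the closer of the two.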